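Let us begin with what the forecaster had in front of it: the drawn structures, the list of bonds that change, the level and the medium. It had no energy, no distance and no bond order from the calculation. So we put on the board what it saw, `[CH3:3][OH:8].c1ccc(/[CH:1]=[N:7]/c2ncco2)cc1>>[CH2:3]=[O:8].c1ccc([CH2:1][NH:7]c2ncco2)cc1`. The step drawn here, read from left to right, is an uncatalysed transfer of two hydrogens from an alcohol to an imine. Partner A is `[CH3:3][OH:8]`, which bears C3, H8, O8 and H3, and partner B is `[CH:1](=[N:7]\c1ncco1)/c1ccccc1`, which bears C1 and N7.

Let us read the drawing slowly. Partner A has a single carbon, C3, with O8 attached; H8 sits on O8, and H3 is one of the hydrogens on C3. Partner B carries two rings, a phenyl ring and a five-membered oxazole ring with one oxygen and one nitrogen. The phenyl ring stands on C1 and the oxazole ring stands on N7. Two bonds form, H3-C1 and H8-N7, and two break, H3-C3 and O8-H8. C3-O8 rises to a double bond and C1-N7 drops to a single bond. Both moving hydrogens leave partner A and arrive on partner B.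

Now we follow the forecaster's reasoning. The forecaster reasoned that the carbon-hydrogen bond of the alcohol was strong and only weakly polarized. It reasoned that the step would be demanding with no catalyst to help the hydrogens across. The forecaster assumed that the oxazole ring would pull electron density from the imine. That should make C1 readier for H3 and N7 a weaker base. The forecaster pictured the proton heading for N7 as only partly transferred. The forecaster reasoned that oxidizing the alcohol would cost about what reducing the imine pays back, so the transition state should be central. It guessed one figure for the barrier and one distance for each of H8-N7 and H3-C3, with H3-C3 moderately stretched.

Now we turn to the calculation. The saddle point carries a single imaginary frequency of 1352i cm-1, and along the path the bonds change in one stage. Which motions fill that imaginary mode? We write two of the four shares on the board: of the stretching of the four forming and breaking bonds in the imaginary mode, H3-C1 makes up 31%, and of the stretching of the four forming and breaking bonds in the imaginary mode, O8-H8 makes up 27%.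

We take the bonds one at a time, beginning at nitrogen. The optimised structure has an H8-N7 distance of 1.17 Å at the transition state, against an H8-N7 distance of 1.02 Å at the product end of the path. The blind forecast of 1.30 Å for H8-N7 at the transition state came out 0.13 Å too long.

Next we look at the bond that H3 leaves. The path opens with an H3-C3 distance of 1.11 Å at the reactant end of the path, and the saddle point has an H3-C3 distance of 1.31 Å at the transition state. The forecast of 1.35 Å for H3-C3 came out 0.04 Å too long, which counts as a hit.

The two remaining distances on the board come in at an H3-C1 distance of 1.46 Å and an O8-H8 distance of 1.32 Å.

Distances are one language and electrons are another, so we need a second column on the board. By bond order is meant the Wiberg bond order in the IAO basis, by charge the IAO charge, at B3LYP-D3(BJ)/def2-SVP. How far has each bond come? The bond order of H8-N7 at the transition state, 0.56, is larger than that of H3-C1, 0.38, and the bond order of O8-H8 at the transition state, 0.32, is smaller than that of H3-C3, 0.54. Between the heavy atoms we read a bond order of 1.34 for C3-O8 at the transition state and a bond order of 1.26 for C1-N7. In terms of progress, H8-N7 stands at 63% of its change in bond order, and O8-H8 stands at 63% of its change in bond order. For the hydrogen passing between the two carbons, H3-C1 stands at 41% of its change in bond order, and H3-C3 stands at 44% of its change in bond order. The four forming and breaking bonds have made 53% of their change in bond order on average, with a synchronicity of 0.87 at the transition state. The blind forecast that the transition state would be central holds: the transition state is central.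

What happens to the charge? Between the partners, partner A has given up 0.07 e of charge at the transition state, and partner B has taken up 0.07 e of charge at the transition state. At C3 we set C3 with a charge of -0.16 e at the reactant end of the path beside C3 with a charge of -0.03 e at the transition state. Turning to the frontier orbitals, the gap from the HOMO of partner B to the LUMO of partner A at B3LYP-D3(BJ)/def2-SVP, 7.6 eV, is larger than the gap from the HOMO of partner A to the LUMO of partner B at B3LYP-D3(BJ)/def2-SVP, 5.1 eV.

Now we need energies, and we should agree on terms before writing any down. What follows is electronic energy at ωB97M-V/def2-TZVP on geometries from B3LYP-D3(BJ)/def2-SVP in the gas phase wherever nothing else is named, with each barrier counted from the complex of the two partners. What does it cost to bend the partners into their saddle-point shapes, and what comes back from their contact? The 60.1 kcal/mol of electronic energy to distort partner A, the 9.9 kcal/mol of electronic energy to distort partner B and the electronic interaction energy of -47.6 kcal/mol between them add up to the barrier of 22.4 kcal/mol in electronic energy above the separated molecules at B3LYP-D3(BJ)/def2-SVP in the gas phase. From the complex, the same calculation has a barrier in electronic energy above the complex of the two partners at B3LYP-D3(BJ)/def2-SVP in the gas phase that comes to 35.6 kcal/mol. Keep basis-set superposition in mind: with a double-zeta basis, partners that sit close use each other's basis functions, so the complex and the saddle point both come out a few kcal/mol too low relative to the separated molecules.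

One climb remains to be written down. The calculation arrives at a barrier in electronic energy above the complex of the two partners at ωB97M-V/def2-TZVP//B3LYP-D3(BJ)/def2-SVP in the gas phase that comes to 38.6 kcal/mol. The blind forecast of 37.0 kcal/mol for the barrier in electronic energy above the complex of the two partners at ωB97M-V/def2-TZVP//B3LYP-D3(BJ)/def2-SVP in the gas phase came out 1.6 kcal/mol too low, which counts as a hit.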